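What sits at the reacting atoms as drawn? The reaction is `O=C(C[CH2:5][N+:9]#[C-:8])C(F)(F)F>>O=C(C[CH2:5][C:8]#[N:9])C(F)(F)F`. On the left, C5 is a methylene carbon in an open chain. It bears two hydrogens, and its two other neighbours are a second methylene carbon, which has no label, and N9. N9 carries a formal positive charge and is joined by a triple bond to C8. C8 carries a formal negative charge and stands at the end of the chain, with N9 as its one neighbour.

As drawn, from left to right, this step is a rearrangement of an isocyanide to a nitrile.

What lies beyond the reacting atoms? The unlabelled methylene carbon links C5 to the carbonyl carbon of a ketone, so the carbonyl carbon stands two bonds from C5. On its other side, that carbonyl carbon bears the trifluoromethyl group. The chain from the trifluoromethyl group to C5 is drawn identically on both sides of the arrow, and the molecule has no ring on either side.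

Which bonds change? Two bonds change, and both are at C5: C5-C8 forms and C5-N9 breaks. C8 and N9 stay bonded to each other, with a triple bond between them on both sides of the arrow. Left and right hold the same atoms, and the two hydrogens stay on C5.

What is new on the right? The new bond is C5-C8, and C5 now bears C8 in the place of N9. C8 now has C5 and N9 as its two neighbours, and the formal charges on N9 and C8 are gone. N9 is now the terminal atom of the chain.

Both barriers count from the reactant at its lowest located minimum, at B3LYP-D3(BJ)/def2-SVP, with geometries and harmonic frequencies of that level, as an ideal gas at 298.15 K and 1 atm; in this class one molecule passes through the saddle point. Added here are the changes in zero-point energy and thermal enthalpy and the entropy term, which is minus the temperature times the change in entropy. A correction of -1.9 kcal/mol leads from 43.9 kcal/mol in electronic energy to 42.0 kcal/mol in free energy. In the 192 reactions counted for this class the median correction is -1.5 kcal/mol, four in five from -1.9 kcal/mol to -1.3 kcal/mol; here it lies at the lower end of that range. What to try on a further reaction of the class: take off 1.5 kcal/mol, allow a margin of 0.4 kcal/mol; at least four cases in five stayed inside that. Here: 42.4 kcal/mol with the median correction, 42.0 kcal/mol by the calculation: 0.4 kcal/mol apart, inside the margin.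

How often such an estimate holds was counted on some computed cases of the class; for further cases it may hold less often.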